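`[N-:9]=[N+:5]=[O:4].CC(C)(C)C[C:1]#[CH:3]`

The ring of reacting atoms in which the bonds change at the saddle point has five members, O4, N5, N9, C3 and C1, and they stand labelled in this reaction: `[N-:9]=[N+:5]=[O:4].CC(C)(C)C[C:1]#[CH:3]>>CC(C)(C)C[c:1]1[o:4][n:5][n:9][cH:3]1`.

The step drawn here, read from left to right, is a 1,3-dipolar cycloaddition of nitrous oxide to an alkyne.

What does each molecule bring to that ring? The first molecule, `[N-:9]=[N+:5]=[O:4]`, is a chain of three atoms: N9 at one end with a formal negative charge, N5 in the middle with a formal positive charge, and O4 at the other end. The second, `CC(C)(C)C[C:1]#[CH:3]`, is a terminal alkyne with the triple bond C1-C3.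

What sits at the two alkyne carbons? C3 bears a hydrogen. C1 bears a methylene group, and that methylene group carries a tert-butyl group.

Which bonds change? Two bonds form, O4-C1 and N9-C3. O4-N5, a double bond in nitrous oxide, drops to a single bond, and the triple bond C1-C3 drops to a double bond.

What is new in the product? The structure `CC(C)(C)C[c:1]1[o:4][n:5][n:9][cH:3]1` has a five-membered ring closed by those two new bonds, with C1-C3 as one of its ring bonds. C1 now bears O4, C3 now bears N9, and neither nitrogen carries a formal charge.

One level throughout, B3LYP-D3(BJ)/def2-SVP, gas phase, geometries and harmonic frequencies included; in this class two molecules meet at the saddle point; each barrier is taken from the separated molecules.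

To the electronic barrier is added the change in zero-point energy, the energy that a molecule's vibrations keep even at absolute zero.

On this step a correction of +0.6 kcal/mol links the electronic barrier, 22.7 kcal/mol, to the barrier with zero-point energy, 23.3 kcal/mol.

A median correction of +0.6 kcal/mol comes from 119 counted steps of the class; the range +0.5 kcal/mol to +0.7 kcal/mol covers four of five; the step told here lies inside that range.

A margin of 0.1 kcal/mol around the electronic barrier plus 0.6 kcal/mol took in at least four in five of these steps: keep it for a further step.

22.7 kcal/mol plus 0.6 kcal/mol makes 23.3 kcal/mol; computed: 23.3 kcal/mol; the gap, 0.0 kcal/mol, lies inside the margin.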